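Take `CO[C:3](=[CH2:9])[O:2][CH2:8][C:6](C(C)(C)C)=[CH2:1]` and read the drawing before anything else. C3 bears a methoxy group and is double-bonded to the methylene end C9. O2 links C3 to C8. C8 is a methylene group next to C6, and C6 bears a tert-butyl group and is double-bonded to the second methylene end, C1. Count along the chain from C9 to C1 and you pass six atoms: C9, C3, O2, C8, C6, C1.

What has to happen to this chain? The full change is `CO[C:3](=[CH2:9])[O:2][CH2:8][C:6](C(C)(C)C)=[CH2:1]>>CO[C:3]([CH2:9][CH2:1][C:6](C(C)(C)C)=[CH2:8])=[O:2]`. C9-C1 forms and O2-C8 breaks. C3-O2 rises to a double bond, and so does C8-C6. C9-C3 drops to a single bond, and so does C6-C1. You end with `[CH2:8]=[C:6]([CH2:1][CH2:9][C:3](=[O:2])OC)C(C)(C)C`, which carries an ester group and keeps the tert-butyl group on C6.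

So where is the fork? The two paths share all these bond changes and the product. They go by the shape of the ring of six reacting atoms at the transition state: one is the chair path, the other the boat path.

What would you expect from the structures alone? The forecaster reasoned that a chair would avoid eclipsing across the ring. It expected the boat to suffer that eclipsing and a through-space repulsion between its two components. The forecaster judged that nothing in this substrate would force a boat. The forecaster argued that the tert-butyl group on C6 and the methoxy group on C3 would count about equally in either shape. The forecaster reasoned that the unsubstituted methylene ends C9 and C1 would leave the intrinsic chair preference intact. The forecaster expected that the chair path would have the lower barrier, and it judged that the gap would be the ordinary one for an open-chain case of this kind.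

Energies are given in electronic energy at ωB97M-V/def2-TZVP//B3LYP-D3(BJ)/def2-SVP in the gas phase, unless something else is named, and a barrier is counted from the reactant at its lowest located minimum. The blind forecast that the chair path would have the lower barrier holds: the barrier in electronic energy above the reactant at its lowest located minimum at ωB97M-V/def2-TZVP//B3LYP-D3(BJ)/def2-SVP in the gas phase on the chair path, 25.4 kcal/mol, is lower than that on the boat path, 30.4 kcal/mol. Now the size of the gap: the blind forecast of 5.5 kcal/mol for the gap by which the chair path would lie below the other, both barriers taken in electronic energy above the reactant at its lowest located minimum at ωB97M-V/def2-TZVP//B3LYP-D3(BJ)/def2-SVP in the gas phase, came out 0.5 kcal/mol too large, which counts as a hit.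

Set the two paths side by side. The chair path is favoured over the boat path, of the paths computed, and the barrier in electronic energy above the reactant at its lowest located minimum at ωB97M-V/def2-TZVP//B3LYP-D3(BJ)/def2-SVP in the gas phase of the chair path lies 5.0 kcal/mol below that of the boat path.

What can you see inside the two transition states? One convention comes first: the bond orders are of Wiberg's kind, in the IAO basis and the charges are IAO charges, at B3LYP-D3(BJ)/def2-SVP. How far along the way do they stand? The transition state is early in both paths. And which of the two main bonds has moved on further? At the chair transition state, O2-C8 is further along than C9-C1, and at the boat transition state, O2-C8 is further along than C9-C1.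

Now compare the paths atom by atom. The two paths are about the same in the share of its change in bond order that C9-C1 has made, the share of its change in bond order that O2-C8 has made, the charge on O2, the charge on C8 and the charge on C1, all at the transition state. Turn then to the methylene end that came from the ketene side of the chain. The chair path has C9 with a charge of -0.36 e at the chair transition state. The boat path has C9 with a charge of -0.38 e at the boat transition state.

Now the product side. The reaction energy in electronic energy between the separate, relaxed molecules of the two sides at ωB97M-V/def2-TZVP//B3LYP-D3(BJ)/def2-SVP in the gas phase on the boat path, -35.2 kcal/mol, and that on the chair path, -35.2 kcal/mol, are about the same.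

Last, turn to the level that produced the geometries. The barrier in electronic energy above the reactant at its lowest located minimum at B3LYP-D3(BJ)/def2-SVP in the gas phase on the chair path, 20.7 kcal/mol, is lower than that on the boat path, 24.2 kcal/mol.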